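`CC[C:9]#[N+:4][O-:7].O=C/[CH:6]=[CH:8]/c1ccco1>>CC[C:9]1=[N:4][O:7][C@@H:6](C=O)[C@@H:8]1c1ccco1`

`CC[C:9]#[N+:4][O-:7].O=C/[CH:6]=[CH:8]/C(F)(F)F>>CC[C:9]1=[N:4][O:7][C@H:6](C=O)[C@H:8]1C(F)(F)F`

As drawn, from left to right, either reaction is a 1,3-dipolar cycloaddition of a nitrile oxide to an alkene.

The single change between the two structures is the group on C8: a 2-furyl ring in the 2-furyl member, a trifluoromethyl group in the trifluoromethyl member. The nitrile oxide is the same molecule in both members: an ethyl group on C9, C9 triple-bonded to N4, and N4 bonded to O7, with a formal plus charge on N4 and a formal minus charge on O7. The alkene in each member is an aldehyde. Its carbonyl carbon is attached to C6, C6 is double-bonded to C8, and the aldehyde group and the changed group are drawn trans across that double bond. In both members two bonds form, C9-C8 and O7-C6, and no bond is drawn as breaking. C8-C6 drops to a single bond, and C9-N4 is drawn triple in the nitrile oxide and double in the product. The changed group sits directly on C8, an atom that gains a new bond. The products are five-membered rings of C9, N4, O7, C6 and C8, and each of the three groups stays on its carbon.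

No lower barrier is named where the two lie within 1.0 kcal/mol; both members' barriers are counted from the separated molecules; all barriers here are electronic energies in the gas phase; the energies at both levels rest on the geometries optimised at B3LYP-D3(BJ)/def2-SVP.

At B3LYP/def2-SVP, the 2-furyl member has a barrier of 18.1 kcal/mol and the trifluoromethyl member one of 9.8 kcal/mol, a gap of 8.3 kcal/mol with the trifluoromethyl member as the lower.

At B3LYP-D3(BJ)/def2-SVP the barrier is 8.3 kcal/mol for the 2-furyl member and 2.1 kcal/mol for the trifluoromethyl member: the two lie 6.2 kcal/mol apart, and the trifluoromethyl member has the lower barrier.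

From B3LYP/def2-SVP to B3LYP-D3(BJ)/def2-SVP the 2-furyl member's barrier moves by -9.8 kcal/mol and the trifluoromethyl member's by -7.7 kcal/mol: the gap (the trifluoromethyl member's barrier less the 2-furyl member's) goes from -8.3 kcal/mol to -6.2 kcal/mol and so moves by 2.1 kcal/mol.

Among 781 counted pairs that 884 reactions of the class form, a barrier's move has a median size of 7.6 kcal/mol, a gap's move one of 0.5 kcal/mol, and eight of ten gaps move by no more than 1.2 kcal/mol; where the gap is called at B3LYP/def2-SVP, in 420 pairs, the order holds at B3LYP-D3(BJ)/def2-SVP in 353, turns in 8 and is too close to call in 59; this pair is one of those counted.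

If a further pair of this class is in question, take the gap at B3LYP/def2-SVP as the estimate of the gap at B3LYP-D3(BJ)/def2-SVP, usually to within 1.2 kcal/mol; a barrier by itself moves by 7.6 kcal/mol in the median, at least twice as far as a gap (0.5 kcal/mol); what is counted is what the change of level does to a pair's gap, not the error of either level.

With 2.1 kcal/mol, the move of this pair's gap lies beyond the allowance of 1.2 kcal/mol; and the order stands: the lower barrier is the trifluoromethyl member's at B3LYP/def2-SVP and at B3LYP-D3(BJ)/def2-SVP.

How often such an estimate holds was counted on some computed cases of the class; for further cases it may hold less often.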